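The bonds to make and break, labels straight off the drawing: `CC(=O)[CH:9]=[N+:4]=[N-:6].COC[CH:8]=[S:7]>>COC[C@@H:8]1[N:6]=[N:4][C@H:9](C(C)=O)[S:7]1`. The step drawn here, read from left to right, is a 1,3-dipolar cycloaddition of a diazo compound to a thiocarbonyl group. Two bonds form, C9-S7 and N6-C8. The diazo compound `CC(=O)[CH:9]=[N+:4]=[N-:6]` has the chain C9, N4, N6: C9 bears one hydrogen and an acetyl group, N4 in the middle carries the formal plus charge, and N6 at the end carries the formal minus. The thiocarbonyl compound `COC[CH:8]=[S:7]` brings S7 double-bonded to C8, and C8 bears one hydrogen and a methoxymethyl group. Note the pairing: the carbon end of the diazo chain bonds to sulfur, the nitrogen end to the thiocarbonyl carbon. C9-N4 drops to a single bond, and S7-C8 drops to a single bond. New in the product is a five-membered ring of one sulfur, two nitrogens and two carbons, with the formal charges gone. C9 now bears S7 and N4 beside its hydrogen and acetyl group, C8 bears S7 and N6 beside its hydrogen and methoxymethyl group, and each is a stereocentre as drawn. Gas phase, electronic energies, barriers from the separated molecules; the geometries come from B3LYP-D3(BJ)/def2-SVP. +4.1 kcal/mol: by so much this step's barrier moves from B3LYP-D3(BJ)/def2-SVP, 3.3 kcal/mol, to B3LYP-D3(BJ)/def2-TZVP, 7.4 kcal/mol. Among the 41 steps of its class computed alike the median move is +3.2 kcal/mol; between +2.3 kcal/mol and +4.1 kcal/mol lie eight of ten: this step lies at the upper edge of that span. For a next step of this class computed alike, add the class's median to its barrier at B3LYP-D3(BJ)/def2-SVP and allow 0.9 kcal/mol either way for the barrier at B3LYP-D3(BJ)/def2-TZVP: the sum lay that near in eight of ten or more of the steps counted. Taken as it is, this step's barrier at B3LYP-D3(BJ)/def2-SVP misses the one at B3LYP-D3(BJ)/def2-TZVP by 4.1 kcal/mol; with the median added the sum reads 6.5 kcal/mol and misses by 0.9 kcal/mol: within the allowance. This step does not belong to the 41 steps counted.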